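`O=C[C@@H]1C[C@@H:6]1[OH:8]`

The forecaster thought at once of a tight ring of C6, H6, H8 and O8, across which two hydrogens would leave as a pair. What is there to see in the drawing? The reactant `O=C[C@@H]1C[C@@H:6]1[OH:8]` is a three-membered carbon ring. One ring carbon, C6, carries the hydrogen H6 and a hydroxyl group made of O8 and H8. The neighbouring ring carbon carries an aldehyde group. The products are `[H][H]` and the ketone `O=C[C@@H]1CC1=O`. Read with labels, the step is `O=C[C@@H]1C[C@@H:6]1[OH:8]>>[H][H].O=C[C@@H]1C[C:6]1=[O:8]`. C6-H6 breaks, O8-H8 breaks, H8-H6 forms, and O8-C6 rises to a double bond.

The forecaster reasoned that the two hydrogens would have to come close while still attached to neighbouring atoms. It reasoned that overlap along the new bond between them would be poor while the old bonds were partly intact. On that ground alone the forecaster expected a very high barrier. The forecaster argued further that placing a trigonal carbon in the small ring would make the product costly, so that the barrier should lie above that of an ordinary secondary alcohol. The aldehyde group was thought to be a spectator that would do nothing to help. The forecaster inferred that a costly product would pull the transition state toward the product side. It therefore expected a late transition state, with the bond from carbon to hydrogen considerably stretched and the two hydrogens close to their final distance.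

What has to be known before any of this can be weighed? To begin with, whether there is one saddle point of the right kind. The optimised structure has the reacting atoms in a ring of four, and its vibrations include a single imaginary frequency of 2099i cm-1. As for the course of the path, the path runs in one stage.

Next, where do the two hydrogens stand? The reference for their distance is H8-H6 at 0.76 Å at the product end of the path. The saddle point has H8-H6 at 0.99 Å at the transition state. The forecast of 0.95 Å for H8-H6 is 0.04 Å shorter than the calculated value and counts as a hit.

How stretched is the bond from carbon to its hydrogen? It starts with C6-H6 at 1.10 Å at the reactant end of the path, and the calculation then finds C6-H6 at 1.44 Å at the transition state. On this second distance, the forecast of 1.55 Å for C6-H6 is 0.11 Å longer than the calculated value and counts as a hit.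

The third bond was given no length by anyone, yet the ring cannot be judged while it is left out. Its two values are O8-H8 at 0.97 Å at the reactant end of the path and O8-H8 at 1.42 Å at the transition state.

Now the height. An energy means something only once its convention is fixed: the level is ωB97M-V/def2-TZVP//B3LYP-D3(BJ)/def2-SVP in the gas phase and the energies are given in electronic energy, unless something else is named; a barrier is counted from the minimum at the reactant end of the path. The end points of the path are separated by a reaction energy in electronic energy between the minima at the two ends of the path at ωB97M-V/def2-TZVP//B3LYP-D3(BJ)/def2-SVP in the gas phase that comes to 37.1 kcal/mol. The climb to the saddle point comes out as a barrier in electronic energy above the minimum at the reactant end of the path at ωB97M-V/def2-TZVP//B3LYP-D3(BJ)/def2-SVP in the gas phase that comes to 99.2 kcal/mol. Concerning that climb, the blind forecast of 94.0 kcal/mol for the barrier in electronic energy above the minimum at the reactant end of the path at ωB97M-V/def2-TZVP//B3LYP-D3(BJ)/def2-SVP in the gas phase lies 5.2 kcal/mol under the calculated value.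

Lengths alone do not say how far the bonding has shifted; a second measure is needed. Throughout, by bond order is meant the Wiberg bond order in the IAO basis, by charge the IAO charge, at B3LYP-D3(BJ)/def2-SVP. For the new bond, H8-H6 has made 27% of its change in bond order at the transition state. For the bond at carbon, C6-H6 has made 59% of its change in bond order. For the hydroxyl bond, O8-H8 has made 82% of its change in bond order. The carbon-oxygen link shows an O8-C6 bond order of 1.22. Which single figure describes the whole ring? In the computed bond orders, on average the three forming and breaking bonds stand at 56% of their change in bond order. Where the saddle point lies along the path is thereby settled: the blind forecast that the transition state would be late does not hold: this is a central transition state.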